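Start with the drawing, the methyl member first: `C[C:5]#[N+:1][CH2-:6].COC[C:4]1=[CH:7]CCC1>>COC[C@:4]12CCC[C@H:7]1[C:5](C)=[N:1][CH2:6]2`. One reactant is `[CH2-:6][N+:1]#[C:5]C`. It has a methyl group on C5, and N1 sits between C5 and the methylene end, C6. As drawn, N1 carries the positive charge and C6 the negative one. The other reactant is `COC[C:4]1=[CH:7]CCC1`, a five-membered ring with a double bond between C4 and C7. C4 bears the methoxymethyl group and has no hydrogen; C7 bears one hydrogen. Two bonds form, C5-C7 and C6-C4, while C7-C4 drops to a single bond and N1-C5 drops from a triple to a double bond. The second reaction is `[CH:5]#[N+:1][CH2-:6].COC[C:4]1=[CH:7]CCC1>>COC[C@@:4]12CCC[C@@H:7]1[CH:5]=[N:1][CH2:6]2`, with hydrogen in place of the methyl group on C5. The one change sits on C5, an atom that gains a bond.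

The forecaster reasoned that a methyl group on C5 would steady the linear starting molecule and would resist the bending needed at C5. It expected the methyl group to be pushed toward the hydrogen on C7 and the flank of the ring. The forecaster thought that electron donation from the methyl group would work the other way. The forecaster concluded that the hydrogen member would have the lower barrier and put a figure on the gap.

Energies are given in electronic energy at ωB97M-V/def2-TZVP//B3LYP-D3(BJ)/def2-SVP in the gas phase and a barrier is counted from the separated molecules, unless something else is named. The blind forecast that the hydrogen member would have the lower barrier does not hold: the barrier in electronic energy above the separated molecules at ωB97M-V/def2-TZVP//B3LYP-D3(BJ)/def2-SVP in the gas phase for the hydrogen member, 8.5 kcal/mol, is higher than that for the methyl member, 7.1 kcal/mol. As for the size of the gap, the blind forecast of 1.5 kcal/mol for the gap by which the hydrogen member would lie below the other, both barriers taken in electronic energy above the separated molecules at ωB97M-V/def2-TZVP//B3LYP-D3(BJ)/def2-SVP in the gas phase, came out 2.9 kcal/mol too large. In the calculation, the barrier in electronic energy above the separated molecules at ωB97M-V/def2-TZVP//B3LYP-D3(BJ)/def2-SVP in the gas phase of the methyl member lies 1.4 kcal/mol below that of the hydrogen member.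

Now each member's transition state. The question at C5 is how its new bond, C5-C7, compares with C6-C4 at the other end of the molecule. The bond orders are of Wiberg's kind, in the IAO basis and the charges are IAO charges, at B3LYP-D3(BJ)/def2-SVP. At the transition state of the methyl member, C5-C7 and C6-C4 are about equally far along, and C5-C7 and C6-C4 are about equally far along at the transition state of the hydrogen member. The transition state is early in both members. Side by side, the two members are about the same in the share of its change in bond order that C5-C7 has made, the share of its change in bond order that C6-C4 has made, the charge on C7 and the charge on C4, all at the transition state.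

Next come the two carbons at the ends of the molecule that carries the change. At C5 itself, the charge on C5 at the transition state of the methyl member, 0.05 e, is more positive than that at the transition state of the hydrogen member, -0.12 e. At the methylene end, the charge on C6 at the transition state of the hydrogen member, -0.23 e, is more positive than that at the transition state of the methyl member, -0.26 e.

The step ends in the ring-closed products, `COC[C@]12CCC[C@H]1C(C)=NC2` for the methyl member and `COC[C@@]12CCC[C@@H]1C=NC2` for the hydrogen member. For these two products, the reaction energy in electronic energy between the separate, relaxed molecules of the two sides at ωB97M-V/def2-TZVP//B3LYP-D3(BJ)/def2-SVP in the gas phase for the hydrogen member, -78.0 kcal/mol, is higher than that for the methyl member, -80.0 kcal/mol.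

For the second pair of barriers, the barrier in electronic energy above the separated molecules at B3LYP-D3(BJ)/def2-SVP in the gas phase for the methyl member, 3.7 kcal/mol, is lower than that for the hydrogen member, 5.4 kcal/mol.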